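On seeing `C[O:9][C:3]1([NH2:8])CC1(C)C` beside `[CH2:2]=[CH2:7]`, the forecaster thought of a group transfer around a ring of six reacting atoms. The drawn structures say which bonds change. C2-H8 forms and C7-O9 forms, so that the two carbons of the alkene take up the amine hydrogen and the methoxy oxygen. N8-H8 breaks and C3-O9 breaks. C3-N8 rises to a double bond, and C7-C2 drops to a single bond. The products are the ether `CCOC` and the imine `[H]/[N:8]=[C:3]1\CC1(C)C`, whose C3 is a member of a three-membered ring that also bears two methyl groups on a neighbouring carbon.

The forecaster reasoned that an alkene without any polarising group would be a poor taker of both a proton and an alkoxy group. The climb was therefore expected to be steep. The forecaster argued that the nitrogen lone pair could help to push the methoxy group out, but it reasoned that a cation-like centre in a three-membered ring would be unfavourable and that this help would be limited. On the balance of the two sides, the forecaster judged that the exchange of one pi bond for another would ordinarily release a little energy. It reasoned that a trigonal C3 in the small ring would cost enough to bring the two sides close to level. For the geometry, the forecaster assumed that the hydrogen would sit roughly in the middle between N8 and C2. The oxygen was expected to leave C3 substantially before it could bind to C7, so the forecaster guessed a long contact between O9 and C7. With the two sides nearly level and both transfers thought to be about evenly advanced, the transition state was expected to be central.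

The energies are electronic energies at B3LYP-D3/TZVP in the gas phase, each side as the set optimised it, each molecule on its own: the energies and the saddle point come from the RGD1 data set, which assigned the saddle point to this reaction with a trained classifier and reports no path followed from it at a DFT level. Ours are the bond orders (Wiberg, IAO basis) and the IAO charges, at B3LYP-D3(BJ)/def2-SVP on the set's geometries.

The hydrogen transfer is the place to begin. The optimised saddle point has C2-H8 measuring 1.44 Å at the transition state, and the forecast of 1.40 Å for C2-H8 was 0.04 Å too short, which counts as a hit. On the other side of the same hydrogen the structure shows N8-H8 measuring 1.28 Å. The oxygen transfer comes next. The methoxy oxygen stands between two carbons, with C7-O9 measuring 1.81 Å. Concerning that contact, the forecast of 2.00 Å for C7-O9 was 0.19 Å too long. The bond that the oxygen gives up appears as C3-O9 measuring 1.92 Å.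

Bond orders describe the same picture in another currency. For the two forming bonds, the bond order of C7-O9 at the transition state, 0.53, is larger than that of C2-H8, 0.41. For the two breaking bonds, the bond order of C3-O9 at the transition state, 0.38, is smaller than that of N8-H8, 0.47. The two bonds that only change their order stand between single and double, with a bond order of 1.49 for C3-N8 at the transition state and a bond order of 1.32 for C7-C2. Each bond order can be set against its values in the reactants and the products. For the hydrogen, C2-H8 has made 42% of its change in bond order at the transition state, and N8-H8 has made 48% of its change in bond order. For the oxygen, C7-O9 has made 55% of its change in bond order, and C3-O9 has made 61% of its change in bond order. One pair of these shares can be told apart: at the transition state, C2-H8 is less advanced than C3-O9. Over the whole ring, on average the four forming and breaking bonds stand at 52% of their change in bond order at the transition state. As to the look of the saddle point, the blind forecast that the transition state would be central holds: this is a central transition state.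

The energies remain. Between the two sides the data set has a reaction energy of 6.4 kcal/mol. At this level of theory, for the separate molecules, the reaction is more uphill than the forecaster's guess of two nearly level sides. The way back from ether and imine meets a reverse barrier above the separate products that comes to 55.7 kcal/mol. In the forward direction the saddle point stands at a barrier of 62.2 kcal/mol above the separate reactants; the blind forecast of 57.0 kcal/mol for the barrier was 5.2 kcal/mol too low.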